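The bonds that have to change in `C[N+:4](=[CH2:8])[C-:7](C(=O)C(F)(F)F)[C:1](C(F)(F)F)=[O:2]>>C[N:4]1[CH2:8][O:2][C:1](C(F)(F)F)=[C:7]1C(=O)C(F)(F)F` are four: C8-O2, C7-C1, N4-C8 and C1-O2. C8-O2 forms, and it is the one new bond. C7-C1 rises to a double bond. N4-C8 drops to a single bond, and C1-O2 drops to a single bond. No bond breaks outright.

What does the reactant hold as drawn? N4 carries a methyl group and a formal positive charge, and it is tied to the methylene carbon C8 by a double bond. Its third neighbour is C7, which bears a formal negative charge. C7 also carries two trifluoroacetyl groups, and one of them takes part in the step: the one made up of the carbonyl carbon C1, its oxygen O2 and a trifluoromethyl group.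

How can C8 reach O2? The atoms C8, N4, C7, C1 and O2 form an unbroken chain, with C8 at one end and O2 at the other. Joining these two ends closes the chain, so a ring forms within the one molecule. One molecule goes in, one comes out, and no atom is lost.

What does the product look like? It holds a five-membered ring of N4, C8, O2, C1 and C7. N4 has three single bonds, to the methyl group, to C8 and to C7. C8 is a methylene group between N4 and O2, and O2 is the ring oxygen, bonded to C8 and C1. C1 and C7 share the ring's double bond. C1 carries its trifluoromethyl group, and C7 carries the other trifluoroacetyl group, which stands unchanged. No formal charge remains in the drawn product.

What shape does the path pass through? In the transition state between these two structures, the carbonyl of that unchanged trifluoroacetyl group lies s-cis to the forming C7-C1 double bond.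

How high is the barrier, and how far does it differ from one surrounding to another?

No structure was relaxed in a solvent: each number there rests on single points at the gas-phase geometries and is set against the gas phase; energies are electronic, at B3LYP-D3(BJ)/def2-SVP, the barrier counted from the minimum at the reactant end of the path; 0.5 kcal/mol or less counts as about the same.

The calculation gives this step a barrier of 2.9 kcal/mol in the gas phase.

In acetonitrile the conductor-like model raises the barrier by 3.6 kcal/mol and SMD raises it by 3.6 kcal/mol.

In toluene the conductor-like model raises the barrier by 1.9 kcal/mol and SMD raises it by 1.8 kcal/mol.

In the conductor-like model the barrier comes out 1.7 kcal/mol higher in acetonitrile than in toluene.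

By charge is meant the IAO charge.

The labelled atoms are N4, C8, O2, C1 and C7 as drawn, and the bonds that change at them are C8-O2, C7-C1, N4-C8 and C1-O2.

The labelled atoms bear 0.13 e less charge, whatever its sign, at the transition state than at the reactant end of the path.

In every 100 steps computed alike whose labelled atoms bear over 0.10 e less charge, signs aside, at the transition state, acetonitrile in the conductor-like model lowers the barrier in 31, raises it in 34 and leaves it about the same in 35: this step belongs to the 34 with the higher barrier; in SMD acetonitrile raises this step's barrier.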